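In `CC(=O)OC[C:4](/[CH:9]=[CH:3]/COC[CH:2]=[CH2:8])=[CH2:6]>>CC(=O)OC[C:4]1=[CH:9][C@H:3]2COC[C@H:2]2[CH2:8][CH2:6]1`, which bonds between the labelled atoms have to be made and broken, C3-C2 and C6-C8 among them, and how far does the barrier of this step depend on the kind of calculation?

The step drawn here, read from left to right, is an intramolecular Diels-Alder reaction. Two bonds form, C3-C2 and C6-C8, and both are new carbon-carbon single bonds. The other changes are changes of order. C3-C9 drops to a single bond, C4-C6 drops to a single bond, and C2-C8 drops to a single bond, while C9-C4 rises to a double bond. Nothing leaves the molecule, so the product is an isomer of the reactant.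

Now look at the reactant. It is one open chain, and both reacting parts belong to it. The diene is the four-carbon stretch C6, C4, C9, C3, with double bonds at C4-C6 and C3-C9, joined by the single bond C9-C4. C6 is a methylene end with two hydrogens. C4 carries the side group, a methylene joined to the oxygen of an acetate ester. C9 bears one hydrogen. C3 bears one hydrogen and a methylene that leads to the ether oxygen. From that oxygen a second methylene leads to C2, so three atoms link C3 to C2. C2 bears one hydrogen and belongs to the other double bond, C2-C8, whose other end, C8, is a methylene end.

The product holds a new six-membered carbocycle, and fused to it a five-membered ring with the ether oxygen in it. C3 and C2 are the two fusion carbons, each with one hydrogen and a drawn configuration, and the acetate side group stays on C4.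

Barriers from the reactant at its lowest located minimum, in electronic energy, in the gas phase, on geometries optimised at B3LYP-D3(BJ)/def2-SVP. This step's barrier is 18.0 kcal/mol at B3LYP-D3(BJ)/def2-SVP and 20.7 kcal/mol at B3LYP-D3(BJ)/def2-TZVP: it moves by +2.7 kcal/mol. The class's own record, 329 steps computed alike: a median move of +2.9 kcal/mol, eight of ten from +1.6 kcal/mol to +4.2 kcal/mol: this step lies inside that span. Add the class's median to a barrier at B3LYP-D3(BJ)/def2-SVP: in eight of ten or more of these steps the sum lay within 1.3 kcal/mol of the barrier at B3LYP-D3(BJ)/def2-TZVP; on a next step of the class allow for as much. Tried on this step: 20.9 kcal/mol expected, 20.7 kcal/mol found at B3LYP-D3(BJ)/def2-TZVP: off by 0.2 kcal/mol, inside the allowance.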